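Take `O=C/[CH:6]=[CH:4]/c1ccco1`, an aldehyde with a 2-furyl group on C4, and put a trifluoromethyl group on C4 in its place to get `O=C/[CH:6]=[CH:4]/C(F)(F)F`; everything else stays as it was. Both aldehydes react with the same nitrile oxide, `CC[C:8]#[N+:3][O-:7]`. The swapped group sits right on a reacting atom. C4 is an alkene carbon and O7-C4 forms there, while C8-C6 forms at its neighbour. C8, N3, O7, C4 and C6 end up in a five-membered ring.

A chemist planning this cycloaddition has a few questions. How high is the barrier with each group? What does the new bond at C4 look like at the transition state, and what about the new bond at C6, one atom away from the swap? How evenly do the two new bonds come in?

For all the energies that come up, barriers are counted from the separated molecules; unless something else is named they are given in electronic energy, in the gas phase, at ωB97M-V/def2-TZVP//B3LYP-D3(BJ)/def2-SVP. In the calculation, from the trifluoromethyl member to the 2-furyl member the barrier in electronic energy above the separated molecules at ωB97M-V/def2-TZVP//B3LYP-D3(BJ)/def2-SVP in the gas phase goes up by 3.1 kcal/mol, from 7.0 kcal/mol to 10.1 kcal/mol.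

Now the transition states, each with its ring of five reacting atoms taking shape. Start at C4, where the group sits and where O7 is coming in. In the optimised structures, O7-C4 at the transition state of the 2-furyl member, 2.30 Å, is longer than that bond at the transition state of the trifluoromethyl member, 2.15 Å. Move one atom along to C6, where C8 is coming in: C8-C6 at the transition state of the trifluoromethyl member, 2.21 Å, is longer than that bond at the transition state of the 2-furyl member, 2.12 Å.

Distances leave open how far each bond has come, and for that a chemist turns to bond orders. Here, by bond order is meant the Wiberg bond order in the IAO basis, at B3LYP-D3(BJ)/def2-SVP. How much of the change is done at this point? The mean share of their change in bond order that the two forming bonds have made at the transition state of the trifluoromethyl member, 29%, and that at the transition state of the 2-furyl member, 30%, are about the same. The transition state is early in both members.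

How evenly do the two new bonds come in? The synchronicity at the transition state of the trifluoromethyl member, 0.99, is larger than that at the transition state of the 2-furyl member, 0.84. O7-C4 and C8-C6 are about equally far along at the transition state of the trifluoromethyl member.

Where does each reaction end up? Both finish as the closed ring, `CCC1=NO[C@H](c2ccco2)[C@H]1C=O` with the 2-furyl group and `CCC1=NO[C@H](C(F)(F)F)[C@H]1C=O` with the trifluoromethyl group. Comparing the two ends of the step, the reaction energy in electronic energy between the separate, relaxed molecules of the two sides at ωB97M-V/def2-TZVP//B3LYP-D3(BJ)/def2-SVP in the gas phase for the trifluoromethyl member, -47.3 kcal/mol, is lower than that for the 2-furyl member, -39.7 kcal/mol.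

The pair also comes with a second set of barriers, and here the barrier in electronic energy above the separated molecules at B3LYP-D3(BJ)/def2-SVP in the gas phase for the trifluoromethyl member, 2.8 kcal/mol, is lower than that for the 2-furyl member, 5.6 kcal/mol.

Which distance at the transition state goes with the lower barrier in this pair?

In this pair the lower barrier in electronic energy above the separated molecules at ωB97M-V/def2-TZVP//B3LYP-D3(BJ)/def2-SVP in the gas phase goes with the shorter O7-C4 distance at the transition state.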